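`C[S@@H+:7][Si-:3](C1CC1)C1CC1`

Two cyclopropyl groups sit on Si3 and a methyl group sits on S7, beside the hydrogen H7, in `C[S@@H+:7][Si-:3](C1CC1)C1CC1>>C[S:7][SiH:3](C1CC1)C1CC1`. As drawn, from left to right, this step is a shift of a hydrogen from sulfur to silicon in the Lewis adduct of a silylene with a single thiol molecule, the second half of the insertion into the S-H bond, computed in the gas phase. In the reactant, `C[SH+:7][Si-:3](C1CC1)C1CC1`, S7 has three bonds, to the methyl carbon, to H7 and to Si3, and bears a formal positive charge. Si3 also has three bonds, to S7 and to the two cyclopropyl carbons, and bears a formal negative charge. The bond S7-H7 breaks, and H7 passes from S7 to Si3, where the new bond Si3-H7 forms. The product, `C[S:7][SiH:3](C1CC1)C1CC1`, is a neutral molecule with no formal charges. In it, S7 has two bonds, to the methyl carbon and to Si3, and Si3 has four, to S7, to the former H7 and to the two cyclopropyl carbons. Every barrier is taken from the reactant at its lowest located minimum; one level serves throughout, B3LYP-D3(BJ)/def2-SVP, and the energies are electronic; nothing was optimised in a solvent model: the gas-phase geometries are kept, and the energy in such a model is computed on them as they are. For this step the calculation gives a barrier of 12.1 kcal/mol in the gas phase and of 13.6 kcal/mol in a conductor-like polarizable continuum model of toluene; the shift with the change of medium is +1.5 kcal/mol. With 141 steps of this class counted, a median shift of +2.0 kcal/mol is found, and a span of +1.5 kcal/mol to +2.4 kcal/mol for eight of ten; this step is one of the counted; it lies at the lower edge of that span. Where a further step of this class comes in, the barrier in the gas phase plus 2.0 kcal/mol serves as the estimate of the one in the conductor-like model of toluene; that estimate has a margin of 0.5 kcal/mol (so far does the span reach from its median); the margin speaks of the shift alone and leaves open whether the continuum model is right. Carried out on this step, the rule gives 12.1 kcal/mol plus 2.0 kcal/mol, that is 14.1 kcal/mol; in the conductor-like model of toluene the calculation finds 13.6 kcal/mol; the gap, 0.5 kcal/mol, lies inside the margin; with nothing added the gap would be 1.5 kcal/mol.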